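Start with the drawings. The nitrone `C/[N+:9]([O-:8])=[CH:4]/c1ccc(F)cc1` is the same in both reactions: C4 carries a hydrogen and a fluorophenyl ring, N9 carries a methyl group, and O8 is the negative end. Its partner is a terminal alkyne, either `c1cc([C:7]#[CH:5])co1` or `N#CC[C:7]#[CH:5]`. In each alkyne C5 carries a hydrogen and C7 carries the group that varies. That group sits directly on an atom that takes on a new bond.

Drawn out, the 3-furyl reaction is `C/[N+:9]([O-:8])=[CH:4]/c1ccc(F)cc1.c1cc([C:7]#[CH:5])co1>>C[N:9]1[O:8][CH:5]=[C:7](c2ccoc2)[C@H:4]1c1ccc(F)cc1`, and the cyanomethyl reaction is `C/[N+:9]([O-:8])=[CH:4]/c1ccc(F)cc1.N#CC[C:7]#[CH:5]>>C[N:9]1[O:8][CH:5]=[C:7](CC#N)[C@H:4]1c1ccc(F)cc1`. Two bonds form, C4-C7 and O8-C5, and the drawn product has a five-membered ring. C4-N9 drops to a single bond, and C7-C5 goes from a triple bond to a double bond. The 3-furyl ring stands straight on C7, while in the other alkyne a saturated carbon stands between C7 and the cyano group.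

The forecaster reasoned that conjugation of the 3-furyl ring with the triple bond should steady the transition state. The forecaster thought that the saturated carbon would insulate the triple bond from the cyano group. It expected the cyanomethyl alkyne to behave like an unactivated terminal alkyne. The forecaster expected the 3-furyl member to have the lower barrier, and it also guessed how wide the gap would be.

Energies are given in electronic energy at ωB97M-V/def2-TZVP//B3LYP-D3(BJ)/def2-SVP in the gas phase and a barrier is counted from the separated molecules, unless something else is named. The blind forecast that the 3-furyl member would have the lower barrier does not hold: the barrier in electronic energy above the separated molecules at ωB97M-V/def2-TZVP//B3LYP-D3(BJ)/def2-SVP in the gas phase for the 3-furyl member, 16.1 kcal/mol, is higher than that for the cyanomethyl member, 12.3 kcal/mol. On the size of the gap, the blind forecast of 2.0 kcal/mol for the gap by which the 3-furyl member would lie below the other, both barriers taken in electronic energy above the separated molecules at ωB97M-V/def2-TZVP//B3LYP-D3(BJ)/def2-SVP in the gas phase, came out 5.8 kcal/mol too large. In the calculation, the barrier in electronic energy above the separated molecules at ωB97M-V/def2-TZVP//B3LYP-D3(BJ)/def2-SVP in the gas phase of the cyanomethyl member lies 3.8 kcal/mol below that of the 3-furyl member.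

Now the transition states, taken one bond at a time. The varied group stands on C7. The next bond to ask about is C4-C7. C4-C7 at the transition state of the 3-furyl member, 2.29 Å, is longer than that bond at the transition state of the cyanomethyl member, 2.24 Å. The other new bond is O8-C5, which closes the ring at the carbon that carries the hydrogen. O8-C5 at the transition state of the 3-furyl member, 1.94 Å, is shorter than that bond at the transition state of the cyanomethyl member, 1.99 Å.

Lengths aside, there are the bond orders. Bond orders are Wiberg bond orders in the IAO basis, at B3LYP-D3(BJ)/def2-SVP. On that measure, the two members are about the same in the share of its change in bond order that C4-C7 has made and the share of its change in bond order that O8-C5 has made, all at the transition state. Looking at one member alone, O8-C5 and C4-C7 are about equally far along at the transition state of the cyanomethyl member. As for where the saddle point lies on the path, the transition state is early in both members.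

At the end of the step, the reaction energy in electronic energy between the separate, relaxed molecules of the two sides at ωB97M-V/def2-TZVP//B3LYP-D3(BJ)/def2-SVP in the gas phase for the 3-furyl member, -46.9 kcal/mol, is higher than that for the cyanomethyl member, -50.0 kcal/mol. Last, the barrier in electronic energy above the separated molecules at B3LYP-D3(BJ)/def2-SVP in the gas phase for the 3-furyl member, 11.7 kcal/mol, is higher than that for the cyanomethyl member, 8.0 kcal/mol.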